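`C[C:3]#[N+:8][CH2-:5].CC(=O)[C:6](C)=[CH2:1]>>CC(=O)[C@@:6]1(C)[C:3](C)=[N:8][CH2:5][CH2:1]1`

`C[C:3]#[N+:8][CH2-:5].C[C:6](C(F)(F)F)=[CH2:1]>>C[C:3]1=[N:8][CH2:5][CH2:1][C@:6]1(C)C(F)(F)F`

Taken from left to right as drawn, each of the two reactions is a 1,3-dipolar cycloaddition of a nitrile ylide to an alkene.

The acetyl member and the trifluoromethyl member share one left-hand molecule, the nitrile ylide `C[C:3]#[N+:8][CH2-:5]`. In it C3 carries a methyl group and a triple bond to N8, and N8 is joined to the methylene carbon C5, with a positive formal charge on N8 and a negative one on C5. The second molecule on the left of each member is an alkene, `CC(=O)[C:6](C)=[CH2:1]` in the acetyl member and `C[C:6](C(F)(F)F)=[CH2:1]` in the trifluoromethyl member: a terminal methylene carbon C1 is doubly bonded to C6, and C6 bears a methyl group. The right-hand side of each member is one molecule with one five-membered ring that contains a nitrogen atom. Its ring atoms run C6, C3, N8, C5, C1. Two bonds form in both reactions: C3-C6 and C5-C1. C6-C1 drops to a single bond, the carbon-nitrogen triple bond stands as a double bond on the right-hand side, and the formal charges are gone. The one group that is changed sits on C6, an atom whose bonds change: an acetyl group in the acetyl member, a trifluoromethyl group in the trifluoromethyl member. It is bonded directly to C6 on both sides, and on the right-hand side C6 is a ring atom with four carbon neighbours.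

The same structures, those optimised at B3LYP-D3(BJ)/def2-SVP, are used at both levels; the four reaction energies are electronic energies, computed for the gas phase; reaction energies are ranked with their signs, the more negative being the lower, and not ranked at 1.0 kcal/mol or less apart; for both members the reaction energy is taken between the separate, relaxed molecules of the two sides, right-hand side less left-hand side.

The acetyl member's reaction energy at B3LYP-D3(BJ)/def2-SVP amounts to -68.4 kcal/mol, the trifluoromethyl member's to -72.9 kcal/mol; the difference comes to 4.5 kcal/mol, and the lower value belongs to the trifluoromethyl member.

For the reaction energy at B3LYP-D3(BJ)/def2-TZVP the calculation returns -63.3 kcal/mol for the acetyl member and -66.7 kcal/mol for the trifluoromethyl member; the two differ by 3.4 kcal/mol, with the trifluoromethyl member the lower.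

The difference, the trifluoromethyl member's reaction energy less the acetyl member's, is what a formal exchange would cost or give: the trifluoromethyl member's reaction forwards together with the acetyl member's backwards.

On going from B3LYP-D3(BJ)/def2-SVP to B3LYP-D3(BJ)/def2-TZVP the reaction energy of the acetyl member shifts by +5.1 kcal/mol, the one of the trifluoromethyl member by +6.2 kcal/mol; the difference reads -4.5 kcal/mol at B3LYP-D3(BJ)/def2-SVP and -3.4 kcal/mol at B3LYP-D3(BJ)/def2-TZVP and so changes by 1.1 kcal/mol.

For this class the count runs over 328 pairs, which draw on 315 reactions: a pair's difference changes by a median of 0.5 kcal/mol, against 5.0 kcal/mol for a reaction energy alone, both as sizes; in eight pairs out of ten the change is 1.1 kcal/mol or less; a lower member can be named at B3LYP-D3(BJ)/def2-SVP in 225 pairs: at B3LYP-D3(BJ)/def2-TZVP the same member is lower in 195, the other in none, and the call is too close in 30; this pair is one of the pairs counted for the class.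

If a further pair from the class is to be judged, carry the difference at B3LYP-D3(BJ)/def2-SVP over unchanged; eight times out of ten the difference at B3LYP-D3(BJ)/def2-TZVP lies within 1.1 kcal/mol of that; in 195 of the 225 ranked pairs the lower member stays the same; one reaction energy alone shifts by 5.0 kcal/mol in the median, at least double the 0.5 kcal/mol of a difference; what is measured is the change of level, not the error of either level.

This pair's own difference changes by 1.1 kcal/mol between the two settings, within the rule's 1.1 kcal/mol; and the trifluoromethyl member keeps the lower reaction energy from B3LYP-D3(BJ)/def2-SVP to B3LYP-D3(BJ)/def2-TZVP.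

How often such an estimate holds was counted on some computed cases of the class; for further cases it may hold less often.

B3LYP-D3(BJ)/def2-TZVP puts the reaction energies too high: on the same geometries ωB97M-V/def2-TZVP gives -75.5 kcal/mol for the acetyl member and -79.1 kcal/mol for the trifluoromethyl member.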